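`Br[c:5]1[cH:1][cH:7]o[cH:9]1.C[C:4](C=O)=[CH2:8]>>C[C@:4]1(C=O)[C@@H:7]2O[C@@H:9]([C:5](Br)=[CH:1]2)[CH2:8]1`

`Br[c:5]1[cH:1][cH:7]o[cH:9]1.CS(=O)(=O)[C:4](C)=[CH2:8]>>CS(=O)(=O)[C@@:4]1(C)[C@@H:7]2O[C@@H:9]([C:5](Br)=[CH:1]2)[CH2:8]1`

The pair shown is made of two reactions of a single class: from left to right as drawn, a Diels-Alder reaction each time.

The formyl member and the methylsulfonyl member share one furan ring, which carries bromine on C5, and in each the partner on the left-hand side is an alkene with a terminal methylene carbon, C8, and a methyl group on its other alkene carbon, C4. On the right-hand side of each stands a single bridged molecule. It has two bonds that the left-hand side lacks: C7-C4 forms and C9-C8 forms. These close a six-membered carbocycle, with the ring oxygen as a bridge between C7 and C9. As drawn, C4-C8 drops to a single bond, as do C7-C1 and C5-C9, while C1-C5 rises to a double bond. No link between two atoms is gone. The one group changed is the remaining substituent on C4: a formyl group in the formyl member, a methylsulfonyl group in the methylsulfonyl member. On both sides it sits directly on C4, an atom whose bonds change: on the left-hand side an alkene carbon, on the right-hand side a ring carbon bonded to C8 and C7.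

Either member's reaction energy is a difference between the separate, relaxed molecules of the two sides: right-hand side less left-hand side; lower means further towards the negative; at 1.0 kcal/mol or less apart, two reaction energies are too close to call; only the level changes; the reaction energies stay electronic and in the gas phase; structures are not part of the comparison: reactants and products are those optimised at B3LYP-D3(BJ)/def2-SVP for both levels.

At M06-2X/def2-TZVP the formyl member shows a reaction energy of -8.5 kcal/mol, the methylsulfonyl member one of -13.8 kcal/mol, so that the methylsulfonyl member lies 5.3 kcal/mol lower.

The formyl member's reaction energy at ωB97M-V/def2-TZVP amounts to -12.2 kcal/mol, the methylsulfonyl member's to -17.4 kcal/mol; the difference comes to 5.2 kcal/mol, and the lower value belongs to the methylsulfonyl member.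

The difference, the methylsulfonyl member's reaction energy less the formyl member's, is itself a reaction energy: that of a formal exchange, the methylsulfonyl member's reaction run forwards and the formyl member's run backwards.

The shifts from M06-2X/def2-TZVP to ωB97M-V/def2-TZVP are -3.7 kcal/mol (the formyl member) and -3.6 kcal/mol (the methylsulfonyl member); the difference was -5.3 kcal/mol and becomes -5.2 kcal/mol: a change of 0.1 kcal/mol.

From 3,823 reactions of this class 3,579 pairs were formed and counted: one reaction energy shifts by 2.6 kcal/mol and a pair's difference by 0.2 kcal/mol (median sizes); in eight pairs out of ten the difference changes by 0.4 kcal/mol at most; for the 2,149 pairs that can be ranked at M06-2X/def2-TZVP, the ranking at ωB97M-V/def2-TZVP is the same in 2,058, reversed in none and too close to call in 91; this pair was itself counted.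

On a further pair from this class, take the difference as it stands at M06-2X/def2-TZVP and use that value at ωB97M-V/def2-TZVP: eight pairs out of ten stay within 0.4 kcal/mol; the ranking is kept in 2,058 of 2,149 ranked pairs; one reaction energy alone shifts by 2.6 kcal/mol in the median, at least double the 0.2 kcal/mol of a difference; the accuracy of either level is not what these counts test.

Carried over unchanged, this pair's difference would be off by 0.1 kcal/mol, within the 0.4 kcal/mol allowed; and the methylsulfonyl member keeps the lower reaction energy from M06-2X/def2-TZVP to ωB97M-V/def2-TZVP.

How often such an estimate holds was counted on some computed cases of the class; for further cases it may hold less often.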